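How far does the barrier of this step differ from level to level when every level works on the same optimised structures?

The structures as drawn are `COC(C)(C)[C:1]#[CH:5].C[S:4][OH:7]>>COC(C)(C)[C:1](=[CH2:5])[S@@:4](C)=[O:7]`. C1 is the inner carbon of the alkyne and carries a carbon that bears two methyl groups and a methoxy group. C5 is the terminal alkyne carbon, with its own hydrogen. In the other molecule S4 carries a methyl group and is bonded to O7, and O7 carries H7. Two bonds form, C5-H7 and C1-S4, and one breaks, O7-H7. C5-C1 is drawn triple on the left and double on the right, and S4-O7 single on the left and double on the right. As drawn, from left to right, this step is a syn addition of a sulfenic acid to an alkyne over five centres, giving the vinyl sulfoxide.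

The saddle point and the minima on both sides were optimised at B3LYP-D3(BJ)/def2-SVP in the gas phase, and every other level here is a single point on those geometries. What does each of these other levels do to the barrier? How high is the barrier at each level, and what is the reaction energy?

Here the level is B3LYP-D3(BJ)/def2-SVP in the gas phase, energies are told in electronic energy and a barrier is measured from the separated molecules, save where something else is named. With the functional kept and the basis set changed, going from B3LYP-D3(BJ)/def2-SVP to B3LYP-D3(BJ)/def2-TZVP//B3LYP-D3(BJ)/def2-SVP, in electronic energy in the gas phase, raises the barrier, counted from the separated molecules, by 3.4 kcal/mol. Four levels remain, and each of them has a different basis set as well. Of these, going from B3LYP-D3(BJ)/def2-SVP to B3LYP/6-31G(d)//B3LYP-D3(BJ)/def2-SVP, in electronic energy in the gas phase, raises the barrier, counted from the separated molecules, by 9.1 kcal/mol. On that same basis set, going from B3LYP-D3(BJ)/def2-SVP to M06-2X/6-31G(d)//B3LYP-D3(BJ)/def2-SVP, in electronic energy in the gas phase, raises the barrier, counted from the separated molecules, by 5.3 kcal/mol. The basis set of the opening shift returns in the next case: going from B3LYP-D3(BJ)/def2-SVP to ωB97M-V/def2-TZVP//B3LYP-D3(BJ)/def2-SVP, in electronic energy in the gas phase, raises the barrier, counted from the separated molecules, by 6.4 kcal/mol. The final level carries a basis set of its own: going from B3LYP-D3(BJ)/def2-SVP to ωB97X-D/6-311+G(d,p)//B3LYP-D3(BJ)/def2-SVP, in electronic energy in the gas phase, raises the barrier, counted from the separated molecules, by 9.3 kcal/mol.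

Now the barriers themselves, in the same order of levels. For the saddle point the calculation finds a barrier that comes to 4.5 kcal/mol above the separated molecules, in electronic energy at B3LYP-D3(BJ)/def2-SVP in the gas phase. With the basis set changed there stands a barrier that comes to 7.9 kcal/mol above the separated molecules, in electronic energy at B3LYP-D3(BJ)/def2-TZVP//B3LYP-D3(BJ)/def2-SVP in the gas phase. Next comes a barrier that comes to 13.6 kcal/mol above the separated molecules, in electronic energy at B3LYP/6-31G(d)//B3LYP-D3(BJ)/def2-SVP in the gas phase. On that same basis set the step shows a barrier that comes to 9.8 kcal/mol above the separated molecules, in electronic energy at M06-2X/6-31G(d)//B3LYP-D3(BJ)/def2-SVP in the gas phase. The computed step then has a barrier that comes to 10.9 kcal/mol above the separated molecules, in electronic energy at ωB97M-V/def2-TZVP//B3LYP-D3(BJ)/def2-SVP in the gas phase. The final level yields a barrier that comes to 13.8 kcal/mol above the separated molecules, in electronic energy at ωB97X-D/6-311+G(d,p)//B3LYP-D3(BJ)/def2-SVP in the gas phase.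

What separates the two sides of the step at these levels? The level of the geometries has a reaction energy that comes to -28.5 kcal/mol between the separate, relaxed molecules of the two sides, in electronic energy at B3LYP-D3(BJ)/def2-SVP in the gas phase. With the basis set changed, the step shows a reaction energy that comes to -33.0 kcal/mol between the separate, relaxed molecules of the two sides, in electronic energy at B3LYP-D3(BJ)/def2-TZVP//B3LYP-D3(BJ)/def2-SVP in the gas phase. The calculation continues with a reaction energy that comes to -23.4 kcal/mol between the separate, relaxed molecules of the two sides, in electronic energy at B3LYP/6-31G(d)//B3LYP-D3(BJ)/def2-SVP in the gas phase. On that same basis set there stands a reaction energy that comes to -28.1 kcal/mol between the separate, relaxed molecules of the two sides, in electronic energy at M06-2X/6-31G(d)//B3LYP-D3(BJ)/def2-SVP in the gas phase. Next comes a reaction energy that comes to -31.7 kcal/mol between the separate, relaxed molecules of the two sides, in electronic energy at ωB97M-V/def2-TZVP//B3LYP-D3(BJ)/def2-SVP in the gas phase. The final level yields a reaction energy that comes to -25.0 kcal/mol between the separate, relaxed molecules of the two sides, in electronic energy at ωB97X-D/6-311+G(d,p)//B3LYP-D3(BJ)/def2-SVP in the gas phase.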